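Bond to make in `FC(F)/[N:2]=[CH:7]/[C:6](C(F)(F)F)=[N+:8]=[N-:9]>>FC(F)[n:2]1[n:9][n:8][c:6](C(F)(F)F)[cH:7]1`: N2-N9, and nothing has to break. N2 is the imine nitrogen and carries the difluoromethyl group. N9 is the terminal nitrogen of the diazo unit, with its formal minus charge, and N8 next to it has the formal plus. Reading along the chain gives N2, C7, C6, N8, N9, five atoms, with the trifluoromethyl group on C6 and a hydrogen on C7. Joining the two ends of that chain gives a five-membered ring. In the drawn product C7-C6 gains double-bond character, and N2-C7 and C6-N8 each drop to a single bond. As drawn, from left to right, this step is a ring closure of an alpha-diazoimine to a 1,2,3-triazole.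

Note to self: the saddle point and the minima on both sides were optimised at B3LYP-D3(BJ)/def2-SVP, and every other level here is a single point on those geometries. Open questions for this one saddle point: how high is it, how far does its barrier differ from level to level, and what does the reaction energy come to at each level?

The setting, unless another is named: electronic energy, B3LYP-D3(BJ)/def2-SVP, the gas phase, with a barrier measured from the reactant at its lowest located minimum.

Shifts come ahead of the barriers. The order of levels: the basis set changed alone, then another functional with a new basis set, then a third functional with two basis sets. Start with the basis set alone: from B3LYP-D3(BJ)/def2-SVP to B3LYP-D3(BJ)/6-31G(d)//B3LYP-D3(BJ)/def2-SVP the barrier, counted from the reactant at its lowest located minimum, moves by 0.5 kcal/mol: the two values count as about the same; both barriers are in electronic energy in the gas phase. Now the second functional: from B3LYP-D3(BJ)/def2-SVP to PBE0-D3(BJ)/def2-TZVP//B3LYP-D3(BJ)/def2-SVP the barrier, counted from the reactant at its lowest located minimum, moves by 0.9 kcal/mol: the two values count as about the same; both barriers are in electronic energy in the gas phase. Two single points remain, sharing one functional and differing in basis set. For the first of the pair, from B3LYP-D3(BJ)/def2-SVP to ωB97X-D/6-311+G(d,p)//B3LYP-D3(BJ)/def2-SVP the barrier, counted from the reactant at its lowest located minimum, rises by 2.2 kcal/mol; both barriers are in electronic energy in the gas phase. For the second, from B3LYP-D3(BJ)/def2-SVP to ωB97X-D/def2-TZVP//B3LYP-D3(BJ)/def2-SVP the barrier, counted from the reactant at its lowest located minimum, rises by 2.7 kcal/mol; both barriers are in electronic energy in the gas phase.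

Now the barriers themselves, in the same order. Closing N2-N9 in `[N-]=[N+]=C(/C=N/C(F)F)C(F)(F)F` costs an 8.1 kcal/mol barrier above the reactant at its lowest located minimum, in electronic energy at B3LYP-D3(BJ)/def2-SVP in the gas phase. The single point with the other basis set has a 7.6 kcal/mol barrier above the reactant at its lowest located minimum, in electronic energy at B3LYP-D3(BJ)/6-31G(d)//B3LYP-D3(BJ)/def2-SVP in the gas phase. Next comes a 9.0 kcal/mol barrier above the reactant at its lowest located minimum, in electronic energy at PBE0-D3(BJ)/def2-TZVP//B3LYP-D3(BJ)/def2-SVP in the gas phase. The first of the remaining pair has a 10.3 kcal/mol barrier above the reactant at its lowest located minimum, in electronic energy at ωB97X-D/6-311+G(d,p)//B3LYP-D3(BJ)/def2-SVP in the gas phase. The second of the pair has a 10.8 kcal/mol barrier above the reactant at its lowest located minimum, in electronic energy at ωB97X-D/def2-TZVP//B3LYP-D3(BJ)/def2-SVP in the gas phase.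

Then the other end of the path, the ring in `FC(F)n1cc(C(F)(F)F)nn1`. For the step as a whole there is a reaction energy that comes to -16.2 kcal/mol between the reactant and the product, each at its lowest located minimum, in electronic energy at B3LYP-D3(BJ)/def2-SVP in the gas phase. The single point with the other basis set has a reaction energy that comes to -16.5 kcal/mol between the reactant and the product, each at its lowest located minimum, in electronic energy at B3LYP-D3(BJ)/6-31G(d)//B3LYP-D3(BJ)/def2-SVP in the gas phase. Next comes a reaction energy that comes to -20.5 kcal/mol between the reactant and the product, each at its lowest located minimum, in electronic energy at PBE0-D3(BJ)/def2-TZVP//B3LYP-D3(BJ)/def2-SVP in the gas phase. The first of the pair has a reaction energy that comes to -19.1 kcal/mol between the reactant and the product, each at its lowest located minimum, in electronic energy at ωB97X-D/6-311+G(d,p)//B3LYP-D3(BJ)/def2-SVP in the gas phase. The second of the pair has a reaction energy that comes to -19.4 kcal/mol between the reactant and the product, each at its lowest located minimum, in electronic energy at ωB97X-D/def2-TZVP//B3LYP-D3(BJ)/def2-SVP in the gas phase.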